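Question: how high is the barrier of this step at each level of theory applied to the optimised structures, and what shift does each level bring against the level of the optimisation?

The step is `[CH:8]#[N+:3][NH-:4].C/[CH:5]=[CH:1]\OC(F)(F)F>>C[C@@H:5]1[CH:8]=[N:3][NH:4][C@@H:1]1OC(F)(F)F`. In `[CH:8]#[N+:3][NH-:4]`, C8 carries one hydrogen and a triple bond to N3, which bears the formal positive charge; N4, next to N3, carries one hydrogen and the formal negative charge. In `C/[CH:5]=[CH:1]\OC(F)(F)F`, the double bond C5-C1 has a methyl group on C5, and C1 carries the oxygen of a trifluoromethoxy group. The methyl group and the trifluoromethoxy group stay on those same carbons in `C[C@@H:5]1[CH:8]=[N:3][NH:4][C@@H:1]1OC(F)(F)F`. Two bonds form: C8-C5 and N4-C1. C5-C1 drops to a single bond, and C8-N3, drawn triple on the left, stands double in the product.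

The step drawn here, read from left to right, is a 1,3-dipolar cycloaddition of a nitrile imine to an alkene.

The saddle point and the minima on both sides were optimised at B3LYP-D3(BJ)/def2-SVP. At that saddle point the reacting atoms form a ring of five atoms: C8, N3, N4, C1 and C5. Every other level named below is a single point on those optimised structures. Two questions stand open. How high is the barrier at each level? And what shift does each level bring against the level of the geometries?

Here the level is B3LYP-D3(BJ)/def2-SVP in the gas phase, energies are told in electronic energy and a barrier is measured from the separated molecules, save where something else is named. The level of the geometries gives a barrier of 5.0 kcal/mol in electronic energy above the separated molecules at B3LYP-D3(BJ)/def2-SVP in the gas phase. A single point on the same structures gives a barrier of 8.3 kcal/mol in electronic energy above the separated molecules at B3LYP-D3(BJ)/def2-TZVP//B3LYP-D3(BJ)/def2-SVP in the gas phase. A further single point gives a barrier of 9.0 kcal/mol in electronic energy above the separated molecules at ωB97X-D/6-311+G(d,p)//B3LYP-D3(BJ)/def2-SVP in the gas phase. The remaining single point gives a barrier of 11.5 kcal/mol in electronic energy above the separated molecules at ωB97X-D/def2-TZVP//B3LYP-D3(BJ)/def2-SVP in the gas phase.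

The two ends of the step come next, in the same order of levels. For reactants and product, the level of the geometries gives a reaction energy of -67.0 kcal/mol in electronic energy between the separate, relaxed molecules of the two sides at B3LYP-D3(BJ)/def2-SVP in the gas phase. The single point named above gives a reaction energy of -60.5 kcal/mol in electronic energy between the separate, relaxed molecules of the two sides at B3LYP-D3(BJ)/def2-TZVP//B3LYP-D3(BJ)/def2-SVP in the gas phase. The further one gives a reaction energy of -72.5 kcal/mol in electronic energy between the separate, relaxed molecules of the two sides at ωB97X-D/6-311+G(d,p)//B3LYP-D3(BJ)/def2-SVP in the gas phase. The remaining one gives a reaction energy of -69.2 kcal/mol in electronic energy between the separate, relaxed molecules of the two sides at ωB97X-D/def2-TZVP//B3LYP-D3(BJ)/def2-SVP in the gas phase.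

Now each shift of the barrier, with the levels again in that order. Set against B3LYP-D3(BJ)/def2-SVP, B3LYP-D3(BJ)/def2-TZVP//B3LYP-D3(BJ)/def2-SVP raises the barrier, counted from the separated molecules, by 3.3 kcal/mol; both barriers are in electronic energy in the gas phase. For the second single point, set against B3LYP-D3(BJ)/def2-SVP, ωB97X-D/6-311+G(d,p)//B3LYP-D3(BJ)/def2-SVP raises the barrier, counted from the separated molecules, by 4.0 kcal/mol; both barriers are in electronic energy in the gas phase. And for the third, set against B3LYP-D3(BJ)/def2-SVP, ωB97X-D/def2-TZVP//B3LYP-D3(BJ)/def2-SVP raises the barrier, counted from the separated molecules, by 6.5 kcal/mol; both barriers are in electronic energy in the gas phase.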